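`Clc1ccccc1[C:7](/[CH:9]=[CH:1]\[CH:2]=[CH2:4])=[CH2:3]`

What happens in this step, and how far does its barrier depend on the kind of calculation?

Start with what sits on the atoms that react. C7 carries an ortho-chlorophenyl group: a benzene ring joined to C7 through one ring carbon, with chlorine on the neighbouring ring carbon. C3 and C4 are the two methylene ends of the chain, each with two hydrogens, and C9, C1 and C2 carry one hydrogen each. The reaction as drawn is `Clc1ccccc1[C:7](/[CH:9]=[CH:1]\[CH:2]=[CH2:4])=[CH2:3]>>Clc1ccccc1[C:7]1=[CH:9][CH:1]=[CH:2][CH2:4][CH2:3]1`. As drawn, from left to right, this step is a 6 pi electrocyclic ring closure.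

The reactant is an open chain of six carbons, running C3, C7, C9, C1, C2, C4. Three double bonds lie along it, C7-C3, C1-C9 and C4-C2, with the single bonds C9-C7 and C2-C1 between them. The middle double bond, C1-C9, is drawn cis, with C7 and C2 on the same side of it. The two methylene ends are the atoms that meet. C4-C3 forms, and it is the one new bond of the step. None breaks: each of the other five bonds changes its order. C7-C3 drops to a single bond, C1-C9 drops to a single bond, and C4-C2 drops to a single bond. C9-C7 rises to a double bond, and C2-C1 rises to a double bond.

The product `Clc1ccccc1[C:7]1=[CH:9][CH:1]=[CH:2][CH2:4][CH2:3]1` has a new six-membered ring with two neighbouring methylene groups, C3 and C4, and two double bonds. C7 is a ring carbon of one of those double bonds and still bears the ortho-chlorophenyl group, while C9, C1 and C2 keep one hydrogen each.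

Both barriers are electronic energies in the gas phase, counted from the reactant at its lowest located minimum, on geometries from B3LYP-D3(BJ)/def2-SVP. 25.6 kcal/mol at B3LYP-D3(BJ)/def2-SVP, 26.7 kcal/mol at B3LYP-D3(BJ)/def2-TZVP: this step's barrier moves by +1.1 kcal/mol between the two. Eight of ten of the 171 steps of its class computed alike show a move between +0.1 kcal/mol and +1.0 kcal/mol, with a median of +0.6 kcal/mol: this step lies over the upper end of that span. In eight of ten or more of these steps the class's median, added to the barrier at B3LYP-D3(BJ)/def2-SVP, gave the barrier at B3LYP-D3(BJ)/def2-TZVP to within 0.5 kcal/mol: on a next step of the class computed alike allow for that much. On this step itself 25.6 kcal/mol with the median added gives 26.2 kcal/mol, 0.5 kcal/mol from the 26.7 kcal/mol at B3LYP-D3(BJ)/def2-TZVP: within that allowance.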